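What sits on the reacting atoms? The diene `[CH2:7]=[CH:9]/[CH:2]=[CH:1]/OC` carries a methoxy group on its end carbon C1, and its other end, C7, is a bare methylene. In its partner `O=C1C=CC(=O)[C:8](Br)=[CH:4]1`, C8 bears the bromine and C4 a hydrogen, and each of the two is joined to a carbonyl carbon. The new bonds are C7-C8 and C1-C4. C8-C4, C2-C1 and C7-C9 each drop to a single bond, and C9-C2 rises to a double bond. At the transition state the reacting atoms form a ring of six atoms, and the arrangement is exo.

The step drawn here, read from left to right, is a Diels-Alder reaction.

What barrier and what energy gain would one expect from these structures alone? The forecaster reasoned that the methoxy group would raise the occupied frontier orbital of the diene. It reasoned that the two carbonyl groups and the bromine would make the C4-C8 double bond strongly electron-poor. A favourable pairing of the two partners should then keep the barrier low. It reasoned that the quaternary centre carrying the bromine would slightly reduce the energy gain. The forecaster argued that turning two pi bonds into two sigma bonds should still leave the reaction clearly exothermic. It thought the chosen method would tend toward low barriers and strongly negative reaction energies.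

How high is the barrier? The level is ωB97M-V/def2-TZVP//B3LYP-D3(BJ)/def2-SVP in the gas phase and the energies are given in electronic energy, unless something else is named; a barrier is counted from the separated molecules. The calculation assigns the saddle point a 16.4 kcal/mol barrier in electronic energy above the separated molecules at ωB97M-V/def2-TZVP//B3LYP-D3(BJ)/def2-SVP in the gas phase. The blind forecast of 14.0 kcal/mol for the barrier in electronic energy above the separated molecules at ωB97M-V/def2-TZVP//B3LYP-D3(BJ)/def2-SVP in the gas phase was 2.4 kcal/mol too low.

What separates the two ends of the step? For the whole step the calculation has a reaction energy in electronic energy between the separate, relaxed molecules of the two sides at ωB97M-V/def2-TZVP//B3LYP-D3(BJ)/def2-SVP in the gas phase that comes to -40.5 kcal/mol. The blind forecast of -29.0 kcal/mol for the reaction energy in electronic energy between the separate, relaxed molecules of the two sides at ωB97M-V/def2-TZVP//B3LYP-D3(BJ)/def2-SVP in the gas phase was 11.5 kcal/mol too high.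

Does the barrier have another starting point? The same saddle point also has a 21.3 kcal/mol barrier in electronic energy above the complex of the two partners at ωB97M-V/def2-TZVP//B3LYP-D3(BJ)/def2-SVP in the gas phase.

What happens when the structures stay as they are and the method changes? Begin with the method that produced the geometries, which yields a 9.6 kcal/mol barrier in electronic energy above the separated molecules at B3LYP-D3(BJ)/def2-SVP in the gas phase. Three further methods are applied to those same structures. First, in electronic energy in the gas phase, the change from B3LYP-D3(BJ)/def2-SVP to B3LYP-D3(BJ)/6-31G(d)//B3LYP-D3(BJ)/def2-SVP moves the barrier, counted from the separated molecules, by 0.6 kcal/mol, which counts as about the same. Next, in electronic energy in the gas phase, the change from B3LYP-D3(BJ)/def2-SVP to M06-2X/6-31G(d)//B3LYP-D3(BJ)/def2-SVP raises the barrier, counted from the separated molecules, by 2.8 kcal/mol. Finally, in electronic energy in the gas phase, the change from B3LYP-D3(BJ)/def2-SVP to ωB97X-D/def2-TZVP//B3LYP-D3(BJ)/def2-SVP raises the barrier, counted from the separated molecules, by 8.9 kcal/mol.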